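`C=C/[CH:3]=[N+:5](/C)[O-:9].FC(F)[C:2]#[CH:7]>>C=C[C@H:3]1[N:5](C)[O:9][CH:7]=[C:2]1C(F)F`

`C/[CH:3]=[N+:5](/C)[O-:9].FC(F)[C:2]#[CH:7]>>C[C@H:3]1[N:5](C)[O:9][CH:7]=[C:2]1C(F)F`

The two reactions drawn here belong to one class: read from left to right, each is a 1,3-dipolar cycloaddition of a nitrone to an alkyne.

One group separates the two drawings: the vinyl member has a vinyl group on C3 of the nitrone, and the methyl member has a methyl group on that same atom. The rest of the starting material is common to both. The nitrone is a three-atom chain: C3 is double-bonded to N5, N5 carries a positive charge and its own methyl group, and O9 is attached to N5 and carries a negative charge. C3 also bears one hydrogen. The partner is the same alkyne in both reactions: C2 and C7 are joined by a triple bond, C7 bears one hydrogen, and C2 bears a difluoromethyl group.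

In both reactions two bonds form, C3-C2 and O9-C7. C3-N5 drops to a single bond, and C2-C7 drops to a double bond. The changed group therefore sits directly on an atom that gains a bond. Each product is a five-membered ring of C3, N5, O9, C7 and C2, uncharged, with N5 and O9 still bonded to each other. In the vinyl member's product, the vinyl group keeps its own double bond and hangs off the ring at C3; in the methyl member's product, a methyl group stands there.

Every barrier below is an electronic energy in the gas phase; no lower barrier is named where the two lie within 1.0 kcal/mol; the geometries come from B3LYP-D3(BJ)/def2-SVP for both levels; for either member a barrier is the height above the separated molecules.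

The vinyl member's barrier stands at 5.7 kcal/mol and the methyl member's at 3.2 kcal/mol at B3LYP-D3(BJ)/def2-SVP, a gap of 2.5 kcal/mol with the methyl member as the lower.

The vinyl member comes to a barrier of 9.5 kcal/mol at ωB97M-V/def2-TZVP, the methyl member to one of 9.2 kcal/mol: 0.3 kcal/mol apart, and so too close to call.

The barriers move by +3.8 kcal/mol for the vinyl member and by +6.0 kcal/mol for the methyl member between B3LYP-D3(BJ)/def2-SVP and ωB97M-V/def2-TZVP; with its sign, as the methyl member's barrier less the vinyl member's, the gap reads -2.5 kcal/mol and then -0.3 kcal/mol: a move of 2.2 kcal/mol.

For the 258 pairs counted in this class, which 264 reactions make up, the same change of level moves a barrier by 4.9 kcal/mol in the median and a pair's gap by 0.5 kcal/mol, sizes without sign; eight of ten gaps move by 1.0 kcal/mol or less; counted over the 180 pairs whose gap is called at B3LYP-D3(BJ)/def2-SVP: the same order at ωB97M-V/def2-TZVP in 148, the other order in 1, too close to call in 31; the count holds this pair too.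

Should a further pair of this class come up, the gap at B3LYP-D3(BJ)/def2-SVP stands for the gap at ωB97M-V/def2-TZVP, give or take 1.0 kcal/mol in eight cases of ten; a single barrier is another matter: its median move, 4.9 kcal/mol, is at least twice the gap's, 0.5 kcal/mol; these numbers are on the change of level alone, not on how true either level is.

This pair's gap moves by 2.2 kcal/mol, beyond the 1.0 kcal/mol that eight of ten keep; the order of the two is called at B3LYP-D3(BJ)/def2-SVP and too close to call at ωB97M-V/def2-TZVP.

How often such an estimate holds was counted on some computed cases of the class; for further cases it may hold less often.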